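Start with the drawing and walk it from the amidine end: `[H]/N=C(\c1cccc(-[n:2]2nc(C(F)(F)F)c[c:4]2[C:1](=[O:5])[NH:3][c:6]2ccc(-n3cnc4ccccc43)cc2F)c1)N` The amidine carbon sits on a benzene ring, and meta to it that ring carries N2 of a pyrazole. The pyrazole holds a trifluoromethyl group on the carbon next to its second nitrogen. C4, bonded to N2, carries the amide carbon C1. C1 holds O5 and N3, and N3 holds H3 and C6. C6 belongs to another benzene ring, with a fluorine on the neighbouring carbon and, opposite C6, a benzimidazole attached through a ring nitrogen.

No bond forms or breaks: this is a rotation around the bond from carbon to nitrogen of an N-aryl amide. The moving part is C1-N3, with O5 and the pyrazole at one end and H3 and the fluorinated ring at the other. The neural network potential OrbMol v2 provided both geometries and energies.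

The drawing leaves several things open. Which group sits on the O5 side at each stage? Does C1-N3 stretch as it turns? Does N3 keep its three bonds in one plane on the way over? Does the pyrazole turn against the carbonyl? Does the fluorinated ring just ride along, or does it move too? What does the trip cost, and where does it end?

First, the bookkeeping. The side of O5 is held by C6 at the start and by H3 at the end. Now the torsions. The torsion O5-C1-N3-H3 goes from about -175° at the start to 68° at the saddle point and to about 10° at the end. The torsion angle O5-C1-N3-C6 reads -59° at the saddle point, against about 5° at the start and about -170° at the end. At the transition state both groups on N3 lean toward O5, one on each face of the carbonyl plane.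

On to the bond lengths. C1-N3 is 1.36 Å at the start, 1.45 Å at the saddle and 1.37 Å at the end. C1-O5 runs from 1.21 Å through 1.20 Å at the transition state to 1.21 Å. Next, the hub of the motion. At the start the angle sum at N3 is 360°, at the transition state about 335°, at the end 360°. Then the pyrazole end. The twist about C4-C1 (zero when flat) moves from about 25° through about 5° at the saddle to about 50°. And the aryl end. The group joined through N3-C6 turns as well.

Now the energy. Gas-phase electronic energy is meant, measured from the starting minimum. Going over costs a 14.5 kcal/mol barrier. The path was traced from one initial conformer. The step ends 3.4 kcal/mol above its start. That leaves 11.1 kcal/mol for the reverse step. OrbMol v2 stands in for ωB97M-V/def2-TZVPD. A last line for the margin of these notes. Just one of the two ways over the top was calculated.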